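What sits on the reacting atoms in `O=[C:6]1[CH2:1][CH:7]=[CH:2][C@H:4](C2CCC2)[O:3]1>>O=[C:6]=[O:3].C1CC(/[CH:4]=[CH:2]\[CH:7]=[CH2:1])C1`?

The step drawn here, read from left to right, is a retro-hetero-Diels-Alder loss of carbon dioxide from a 3,6-dihydro-2-pyranone to a diene.

C6 is the carbonyl carbon of the ring. It carries a double-bonded oxygen and has two ring neighbours: the ring oxygen O3 and the methylene carbon C1. C4, the other carbon bonded to O3, is a stereocentre with one hydrogen and a cyclobutyl group, and its remaining neighbour is the alkene carbon C2. C2 is double-bonded to C7, and each of these two carbons bears one hydrogen. The ring of the reactant has six atoms, one of them oxygen.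

Which bonds are cut? C1-C6 breaks and C4-O3 breaks.

What becomes of the two fragments? O3-C6 rises to a double bond, and with its carbonyl oxygen on C6 this unit leaves as carbon dioxide. In the four-carbon chain, C1-C7 rises to a double bond, C7-C2 drops to a single bond and C2-C4 rises to a double bond. C1 is now a methylene end of the diene, and C4 bears the cyclobutyl group on a C2-C4 double bond drawn cis.

A solvent model enters by single points alone, on the geometries optimised in the gas phase; every barrier is taken from the reactant at its lowest located minimum; all barriers rest on electronic energies from B3LYP-D3(BJ)/def2-SVP. This step's barrier stands at 41.7 kcal/mol in the gas phase and at 39.2 kcal/mol in a conductor-like polarizable continuum model of acetonitrile: a change of -2.5 kcal/mol. With 493 steps of this class counted, this change of medium moves the barrier by -2.4 kcal/mol in the median; -4.2 kcal/mol to -0.8 kcal/mol covers eight of ten steps; this step belongs to those counted and lies within that span. When a further step of the class is taken up, the class's rule gives that step's barrier in the conductor-like model of acetonitrile as the one in the gas phase less 2.4 kcal/mol; the margin on that is 1.8 kcal/mol, the farthest that the span runs from its median; the margin tells how well the one medium's barrier can stand in for the other's, nothing on the continuum model's accuracy; the margin of this class is larger than half of its median shift (1.8 kcal/mol against 2.4 kcal/mol): in eight of ten counted steps the barrier shifts the same way, by -4.2 kcal/mol at one end and -0.8 kcal/mol at the other. On the present step 41.7 kcal/mol less 2.4 kcal/mol comes out at 39.3 kcal/mol; in the conductor-like model of acetonitrile the calculation finds 39.2 kcal/mol, a distance of 0.1 kcal/mol, inside the margin; without the 2.4 kcal/mol of the rule the gap is 2.5 kcal/mol.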